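`C1C[N+:2]([O-:6])=[CH:4]C1.C/[CH:7]=[CH:8]/CO>>C[C@H:7]1[O:6][N:2]2CCC[C@H:4]2[C@@H:8]1CO`

`C1C[N+:2]([O-:6])=[CH:4]C1.CO/[CH:8]=[CH:7]/C>>CO[C@H:8]1[C@@H:4]2CCC[N:2]2[O:6][C@@H:7]1C`

As drawn, from left to right, either reaction is a 1,3-dipolar cycloaddition of a nitrone to an alkene.

The hydroxymethyl member and the methoxy member share one nitrone, `C1C[N+:2]([O-:6])=[CH:4]C1`, a five-membered ring in which N2 carries the oxygen O6 and a double bond to C4, with a formal positive charge on N2 and a formal negative charge on O6. The same two bonds form in both reactions: C4-C8 and O6-C7. No bond is drawn as breaking. C4-N2 drops to a single bond, C8-C7 drops to a single bond, and the formal charges on N2 and O6 are gone in the products. Each alkene carries a methyl group on C7 and a second group on C8, the two trans across the double bond. That second group is the one change. In the hydroxymethyl member, `C/[CH:7]=[CH:8]/CO`, a hydroxymethyl group is joined to C8 through its carbon; in the methoxy member, `CO/[CH:8]=[CH:7]/C`, a methoxy group is joined to C8 through its oxygen. The changed group therefore stands directly on a reacting atom, the carbon that receives the new bond to C4. The products, `C[C@H:7]1[O:6][N:2]2CCC[C@H:4]2[C@@H:8]1CO` and `CO[C@@H:8]1[C@@H:7](C)[O:6][N:2]2CCC[C@@H:4]12`, are fused bicycles: a new five-membered isoxazolidine ring of O6, N2, C4, C8 and C7 shares the C4-N2 bond with the pyrrolidine ring that the nitrone ring has become.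

Either member's barrier starts from the separated molecules; a gap is called only where it is larger than 1.0 kcal/mol; the energies at both levels rest on the geometries optimised at B3LYP-D3(BJ)/def2-SVP; the kind of energy and the medium stay the same throughout: electronic energy, in the gas phase. Each member's transition state is the endo one; the exo paths are not compared here. Endo and exo go by the alkene's methyl group here, and not by the group that is varied.

At B3LYP-D3(BJ)/def2-SVP the calculation gives 8.7 kcal/mol for the hydroxymethyl member and 14.7 kcal/mol for the methoxy member, a gap of 6.0 kcal/mol with the hydroxymethyl member as the lower.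

At ωB97M-V/def2-TZVP one finds a barrier of 14.2 kcal/mol for the hydroxymethyl member and of 19.7 kcal/mol for the methoxy member: the two lie 5.5 kcal/mol apart, and the hydroxymethyl member has the lower barrier.

From B3LYP-D3(BJ)/def2-SVP to ωB97M-V/def2-TZVP the hydroxymethyl member's barrier moves by +5.5 kcal/mol and the methoxy member's by +5.0 kcal/mol; taken as the methoxy member's barrier less the hydroxymethyl member's, the gap is +6.0 kcal/mol at B3LYP-D3(BJ)/def2-SVP and +5.5 kcal/mol at ωB97M-V/def2-TZVP, a move of 0.5 kcal/mol.

Among 340 counted pairs that 432 reactions of the class form, the same change of level moves a barrier by 5.3 kcal/mol in the median and a pair's gap by 0.6 kcal/mol, sizes without sign; eight of ten gaps move by 1.0 kcal/mol or less; the order that is called at B3LYP-D3(BJ)/def2-SVP, in 249 pairs, stands at ωB97M-V/def2-TZVP in 214, is turned round in 1 and is too close to call in 34; this pair is one of those counted.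

As for a further pair of this class, what the gap is at B3LYP-D3(BJ)/def2-SVP serves as the estimate at ωB97M-V/def2-TZVP, and eight of ten stay within 1.0 kcal/mol of that; a single barrier is another matter: its median move, 5.3 kcal/mol, is at least twice the gap's, 0.6 kcal/mol; these numbers are on the change of level alone, not on how true either level is.

Worked on this pair: a move of 0.5 kcal/mol, within the allowance of 1.0 kcal/mol; the pair's order holds: the hydroxymethyl member has the lower barrier at B3LYP-D3(BJ)/def2-SVP and at ωB97M-V/def2-TZVP.

How often such an estimate holds was counted on some computed cases of the class; for further cases it may hold less often.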